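Let us start with what the forecaster could see, and what was hidden from it. It had the two structures, `C/C(O)=C(/N)C=O` and `C[C@@]1(O)OC=C1N`, the list of bonds that change, the method and the medium. It saw no energy, no distance and no bond order from the calculation.

We can read the drawing ourselves. In `C/[C:1](O)=[C:3](/N)[CH:8]=[O:5]` a chain of four atoms runs from C1 through C3 and C8 to O5. C1 carries a methyl group and a hydroxyl group, C3 carries the amino group, and C8 is the formyl carbon. In the product O5 is joined to C1, so a ring of four atoms closes. C1-O5 forms. C1-C3 drops to a single bond. C3-C8 rises to a double bond. C8-O5 drops to a single bond. Nothing is cut out of the molecule.

Now the forecaster's line of thought. The forecaster reasoned that the amino and hydroxyl groups feed electron density into the formyl group, and that ring closure would destroy this delocalization, though it was mistaken about the amino group, which is cross-conjugated and donates toward C1 instead. The forecaster judged that the small ring would be costly, so it expected the product to lie well above the open chain. It thought that the two oxygens on C1 and the enamine double bond in the ring would give back something, but it expected this to fall short of the cost. The forecaster concluded that the barrier should combine this climb with the price of twisting the chain. For such a closure the forecaster expected a saddle point looking like the ring, and it expected C1-O5 to be well on its way to a normal single bond there.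

We turn to the calculation, geometry first. At the saddle point the reacting atoms make the ring of four, and the calculation gives a C1-O5 distance of 2.05 Å at the transition state. For scale, the closed ring has a C1-O5 distance of 1.48 Å at the product end of the path. A word on terms: by bond order is meant the Wiberg bond order in the IAO basis, by charge the IAO charge, at B3LYP-D3(BJ)/def2-SVP. For the new bond we find a bond order of 0.39 for C1-O5 at the transition state, and C1-O5 has covered 40% of the way to its product bond order. Around the rest of the ring the calculation gives a bond order of 1.05 for C1-C3, a bond order of 1.51 for C3-C8 and a bond order of 1.35 for C8-O5. As for the course of the path, the path runs in one stage.

Now we need energies, and here is the convention: energies are given in electronic energy at ωB97M-V/def2-TZVP//B3LYP-D3(BJ)/def2-SVP in the gas phase, unless something else is named, and a barrier is counted from the minimum at the reactant end of the path. The calculation gives a 43.0 kcal/mol barrier in electronic energy above the minimum at the reactant end of the path at ωB97M-V/def2-TZVP//B3LYP-D3(BJ)/def2-SVP in the gas phase. For the whole step it gives a reaction energy of 25.6 kcal/mol in electronic energy between the minima at the two ends of the path at ωB97M-V/def2-TZVP//B3LYP-D3(BJ)/def2-SVP in the gas phase.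

That leaves the verdicts, which we write on the board one by one. On the height of the climb, the blind forecast of 42.0 kcal/mol for the barrier in electronic energy above the minimum at the reactant end of the path at ωB97M-V/def2-TZVP//B3LYP-D3(BJ)/def2-SVP in the gas phase came out 1.0 kcal/mol too low, which counts as a hit. On the new bond, the blind forecast of 2.05 Å for C1-O5 at the transition state came out exactly right, which counts as a hit. On where the saddle point lies along the path, the blind forecast that the transition state would be late does not hold: the transition state is early.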